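`FC(F)[C:9](=[CH2:6])[N-:3][N+:4]#[C:1]c1ccccc1>>FC(F)[C:9]1=[N:3][N:4]=[C:1](c2ccccc2)[CH2:6]1`

`FC(F)(F)O[C:9](=[CH2:6])[N-:3][N+:4]#[C:1]c1ccccc1>>FC(F)(F)O[C:9]1=[N:3][N:4]=[C:1](c2ccccc2)[CH2:6]1`

The pair shown is made of two reactions of a single class: each time, from left to right as drawn, a 1,5-electrocyclisation of an N-vinyl nitrile imine.

Same in the difluoromethyl member and the trifluoromethoxy member: a chain of five atoms, C6, C9, N3, N4, C1, with a phenyl ring on C1. Left-hand side, each time: an open chain, with a terminal methylene C6 double-bonded to C9, C9 singly bonded to N3, a formal minus charge on N3, a formal plus charge on N4, and N4 triple-bonded to C1. Right-hand side, each time: a neutral five-membered ring with two adjacent nitrogens. C1-C6 is the new bond, and it joins the two ends of the chain. No other new connection appears, and no atom leaves. C9-C6 drops to a single bond. N3-C9 rises to a double bond. C1-N4 is drawn triple on the left and double on the right. Both formal charges are gone on the right. The one group that changes sits on C9: difluoromethyl, attached through its carbon, in the difluoromethyl member; trifluoromethoxy, attached through its oxygen, in the trifluoromethoxy member. On the left C9 carries it as the inner carbon of the vinyl unit; on the right the group is a substituent on the ring at C9. On both sides it stands directly on an atom whose bonds change, and that atom is bonded to C6, one end of the new bond, with C1, the other end, further off.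

Both reaction energies are defined alike: the difference between the reactant and the product, each at its lowest located minimum, with the left-hand side subtracted; the level B3LYP-D3(BJ)/def2-SVP and electronic energy are common to the four reaction energies; two reaction energies within 1.0 kcal/mol of each other are too close to call; otherwise the more negative one is named as the lower; the structures of reactants and products were optimised once, in the gas phase, and both media use them.

In the gas phase the reaction energy of the difluoromethyl member is -38.7 kcal/mol and that of the trifluoromethoxy member -37.3 kcal/mol: a difference of 1.4 kcal/mol, and the difluoromethyl member lies lower.

The difluoromethyl member's reaction energy in a conductor-like polarizable continuum model of acetonitrile amounts to -41.7 kcal/mol, the trifluoromethoxy member's to -41.2 kcal/mol: a difference of 0.5 kcal/mol, too close to call.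

The difference, the trifluoromethoxy member's reaction energy less the difluoromethyl member's, is what a formal exchange would cost or give: the trifluoromethoxy member's reaction forwards together with the difluoromethyl member's backwards.

From the gas phase to the conductor-like model of acetonitrile, -3.0 kcal/mol is the shift of the difluoromethyl member's reaction energy and -3.9 kcal/mol that of the trifluoromethoxy member's; that takes the difference from +1.4 kcal/mol to +0.5 kcal/mol: a change of 0.9 kcal/mol.

Within the class (86 counted pairs from 59 reactions), the median shift of a reaction energy is 3.5 kcal/mol in size, the median change of a difference 0.5 kcal/mol; eight in ten differences change by 1.0 kcal/mol or less; a lower member can be named in the gas phase in 54 pairs: in the conductor-like model of acetonitrile the same member is lower in 44, the other in none, and the call is too close in 10; the pairs counted for the class include this pair.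

If a pair is a new one of this class, the difference in the gas phase serves as the estimate in the conductor-like model of acetonitrile, to within 1.0 kcal/mol eight times out of ten; in 44 of the 54 ranked pairs the lower member stays the same; a difference changes by 0.5 kcal/mol in the median, a reaction energy on its own shifts by 3.5 kcal/mol: at least twice as much; whether the continuum model is right in itself, these counts do not say.

For this pair the rule is off by 0.9 kcal/mol, a miss within the 1.0 kcal/mol that covers eight pairs in ten; and a ranking is possible in the gas phase (the difluoromethyl member lower) but not in the conductor-like model of acetonitrile.

How often such an estimate holds was counted on some computed cases of the class; for further cases it may hold less often.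

With the geometries unchanged, a better level, ωB97M-V/def2-TZVP, gives gas-phase reaction energies of -50.5 kcal/mol for the difluoromethyl member and -49.4 kcal/mol for the trifluoromethoxy member.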